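`Clc1ccccc1/[CH:7]=[CH:1]/[CH:5]=[CH:6]\[CH:3]=[CH:8]/[CH:11]=[CH2:2]`

The two carbons that must join stand at opposite ends of a chain of eight carbons. C7 bears a chlorophenyl group, whose chlorine sits on the ring position next to the point of attachment, and C2 is a methylene end. Their neighbours in the chain, C1 and C11, carry only hydrogen. The step as drawn is `Clc1ccccc1/[CH:7]=[CH:1]/[CH:5]=[CH:6]\[CH:3]=[CH:8]/[CH:11]=[CH2:2]>>Clc1ccccc1[C@@H:7]1[CH2:2]\[CH:11]=[CH:8]/[CH:3]=[CH:6]\[CH:5]=[CH:1]/1`. One new bond, C2-C7, forms and closes a ring of eight carbons, in which C7 becomes a saturated carbon carrying the aryl group and C2 a ring methylene. Around the ring, C11-C8, C3-C6 and C5-C1 rise to double bonds, while C2-C11, C8-C3, C6-C5 and C1-C7 drop to single bonds.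

The step drawn here, read from left to right, is an 8 pi electrocyclic ring closure of an octatetraene. The barrier is counted from the lowest conformer of the tetraene; the reactant end of the computed path is a coiled form of the chain that lies above that conformer, so a height counted from that end is smaller and is not the barrier of the reaction.

The saddle point and the minima on both sides were optimised at B3LYP-D3(BJ)/def2-SVP, and each further level named below is a single point on those structures. How high is the barrier at the geometry's own level, what do the single points give for this saddle point, and how far does each stand from that first value? The setting, unless another is named: electronic energy, B3LYP-D3(BJ)/def2-SVP, the gas phase, with a barrier measured from the reactant at its lowest located minimum.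

For the geometry's own level, the calculation finds an 11.5 kcal/mol barrier at B3LYP-D3(BJ)/def2-SVP in the gas phase, in electronic energy, above the reactant at its lowest located minimum. Two single points keep the basis set of that level. One of them gives an 18.3 kcal/mol barrier at B3LYP/def2-SVP//B3LYP-D3(BJ)/def2-SVP in the gas phase, in electronic energy, above the reactant at its lowest located minimum. The other comes to a 10.6 kcal/mol barrier at PBE0-D3(BJ)/def2-SVP//B3LYP-D3(BJ)/def2-SVP in the gas phase, in electronic energy, above the reactant at its lowest located minimum. Two further single points differ from the geometry's level in basis set as well as in method. The first of these yields a 15.2 kcal/mol barrier at M06-2X/def2-TZVP//B3LYP-D3(BJ)/def2-SVP in the gas phase, in electronic energy, above the reactant at its lowest located minimum. The second yields a 13.9 kcal/mol barrier at ωB97X-D/6-311+G(d,p)//B3LYP-D3(BJ)/def2-SVP in the gas phase, in electronic energy, above the reactant at its lowest located minimum.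

What of the other end of the step, the closed ring against the open chain? The geometry's own level has a reaction energy of -6.1 kcal/mol at B3LYP-D3(BJ)/def2-SVP in the gas phase, in electronic energy, between the reactant and the product, each at its lowest located minimum. The two single points on its basis set give a reaction energy of -0.1 kcal/mol at B3LYP/def2-SVP//B3LYP-D3(BJ)/def2-SVP in the gas phase, in electronic energy, between the reactant and the product, each at its lowest located minimum and a reaction energy of -11.6 kcal/mol at PBE0-D3(BJ)/def2-SVP//B3LYP-D3(BJ)/def2-SVP in the gas phase, in electronic energy, between the reactant and the product, each at its lowest located minimum. The two on other basis sets give a reaction energy of -9.1 kcal/mol at M06-2X/def2-TZVP//B3LYP-D3(BJ)/def2-SVP in the gas phase, in electronic energy, between the reactant and the product, each at its lowest located minimum and a reaction energy of -12.2 kcal/mol at ωB97X-D/6-311+G(d,p)//B3LYP-D3(BJ)/def2-SVP in the gas phase, in electronic energy, between the reactant and the product, each at its lowest located minimum.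

There remains the distance of each single point from the geometry's own barrier, taken in the same order. With B3LYP-D3(BJ)/def2-SVP as the reference, B3LYP/def2-SVP//B3LYP-D3(BJ)/def2-SVP gives a barrier, counted from the reactant at its lowest located minimum, that is 6.8 kcal/mol higher, in electronic energy in the gas phase. Likewise, with B3LYP-D3(BJ)/def2-SVP as the reference, PBE0-D3(BJ)/def2-SVP//B3LYP-D3(BJ)/def2-SVP moves the barrier, counted from the reactant at its lowest located minimum, by no more than 0.9 kcal/mol, in electronic energy in the gas phase: the two values count as about the same. Turning to the other basis sets, with B3LYP-D3(BJ)/def2-SVP as the reference, M06-2X/def2-TZVP//B3LYP-D3(BJ)/def2-SVP gives a barrier, counted from the reactant at its lowest located minimum, that is 3.7 kcal/mol higher, in electronic energy in the gas phase. Then, with B3LYP-D3(BJ)/def2-SVP as the reference, ωB97X-D/6-311+G(d,p)//B3LYP-D3(BJ)/def2-SVP gives a barrier, counted from the reactant at its lowest located minimum, that is 2.4 kcal/mol higher, in electronic energy in the gas phase.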